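Which bonds have to be broken and made in `C[C:5]1=[CH:7][CH:2]=[C:1](c2ccccc2F)[CH2:9][S:8](=O)(=O)[CH2:10]1>>C[C:5](/[CH:7]=[CH:2]\[C:1](c1ccccc1F)=[CH2:9])=[CH2:10].O=[S:8]=O`? As drawn, from left to right, this step is a cheletropic loss of sulfur dioxide from a 2,7-dihydrothiepine 1,1-dioxide to a hexa-1,3,5-triene whose middle double bond is cis along the chain. C9-S8 and C10-S8 are the two bonds that break, and no bond forms between atoms that are unbonded in the reactant. The reactant holds a seven-membered ring of C5, C7, C2, C1, C9, S8 and C10. S8 stands between the methylene carbons C9 and C10 and bears two oxygen atoms, each drawn with a double bond. The carbon part of the ring has two double bonds, C5-C7 and C1-C2, joined through the single bond C2-C7. C5 carries a methyl group, and C1 carries a phenyl ring with a fluorine atom ortho to the bond to C1. C7 and C2 each carry one hydrogen atom, and C9 and C10 two each. C1-C2 drops to a single bond, and C7-C5 drops to a single bond. C9-C1 rises to a double bond, C2-C7 rises to a double bond, and C5-C10 rises to a double bond. What is new in the organic product is an open chain of six carbons with three double bonds, in which C9 and C10 are terminal methylene carbons. S8 leaves with its two oxygen atoms as sulfur dioxide and is bonded to no carbon. The two barriers are taken from the reactant at its lowest located minimum; one level serves throughout, B3LYP-D3(BJ)/def2-SVP in the gas phase, for geometries and harmonic frequencies too; in this class one molecule passes through the saddle point. Vibrations keep half a quantum each even at absolute zero: the zero-point energy; its change on the way to the saddle point goes into the barrier. -2.7 kcal/mol: that is the correction of this step, whose barrier is 22.2 kcal/mol in electronic energy and 19.5 kcal/mol with zero-point energy. 109 steps of the class are counted: their median correction is -2.7 kcal/mol, and four of five run from -3.0 kcal/mol to -2.5 kcal/mol; this step's correction lies inside that range. An estimate for a further step of the class: its electronic barrier with 2.7 kcal/mol taken off, give or take 0.3 kcal/mol; at least four counted steps in five bear that out. Here: 19.5 kcal/mol with the median correction, 19.5 kcal/mol by the calculation: 0.0 kcal/mol apart, inside the margin. B3LYP-D3(BJ)/def2-SVP puts this step's electronic barrier too low: on the same geometries ωB97M-V/def2-TZVP gives 38.8 kcal/mol.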